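Bonds to make and break in `O=[C:4]=[CH:7]/[CH:5]=[C:9](/c1ncco1)[CH:1]=[CH2:2]>>O=[C:4]1[CH2:2][CH:1]=[C:9](c2ncco2)[CH:5]=[CH:7]1`: C4-C2 is the one new bond, nothing breaks outright, and five other bonds between the labelled carbons each change order. Read the left side as an open chain of six carbons, in the sequence C4, C7, C5, C9, C1, C2. C4 is the ketene carbon, with a double bond to oxygen on one side and a double bond to C7 on the other. C2 is the methylene end of the vinyl group on C9. C9 also carries the oxazole ring, attached through the ring carbon flanked by oxygen and nitrogen. Along the chain, the drawn double bonds are C4-C7, C5-C9 and C1-C2, with the single bonds C7-C5 and C9-C1 between them. As drawn, C7 and C1 stand cis across C5-C9, so the chain ends C4 and C2 lie on one side of that double bond and a six-membered ring can close.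

Now the right side. C4-C2 closes the ring, which reads C4, C2, C1, C9, C5, C7. C4 is now a ketone carbon with its oxygen, C2 and C7 as neighbours, and C2 is a ring methylene between C4 and C1. Walking along the chain, C4-C7 drops to a single bond, C7-C5 rises to a double bond, C5-C9 drops to a single bond, C9-C1 rises to a double bond, and C1-C2 drops to a single bond. Hydrogen count: C7, C5 and C1 keep one each and C2 keeps two, so no hydrogen moves and the step is an isomerisation. The oxazole ring stays on C9 with its drawn bonds unchanged, and the oxygen stays doubly bonded to C4. How high is the barrier to this ring closure?

No structure was relaxed in a solvent: each number there rests on single points at the gas-phase geometries and is set against the gas phase; energies are electronic, at B3LYP-D3(BJ)/def2-SVP, the barrier counted from the minimum at the reactant end of the path; 0.5 kcal/mol or less counts as about the same. The calculation gives this ring closure a barrier of 6.3 kcal/mol in the gas phase. With the conductor-like model, acetonitrile raises the barrier by 0.1 kcal/mol; toluene leaves it unchanged to the tenth of a kcal/mol: both count as about the same as in the gas phase. With SMD, acetonitrile lowers the barrier by 0.1 kcal/mol; toluene lowers it by 0.3 kcal/mol: both count as about the same as in the gas phase. Which of the two continuum models is used, the conductor-like one or SMD, moves the barrier by no more than 0.5 kcal/mol for either solvent. By charge is meant the IAO charge. The labelled atoms are, as drawn, the six chain carbons C4, C7, C5, C9, C1 and C2: C4-C2 forms, C7-C5 and C9-C1 rise to double bonds, and C4-C7, C5-C9 and C1-C2 drop to single bonds. The labelled atoms bear about as much charge, whatever its sign, at the transition state as at the reactant end of the path. Of every 100 steps computed alike whose labelled atoms bear about as much charge, signs aside, at the transition state, acetonitrile in the conductor-like model lowers the barrier in 51, leaves it about the same in 33 and raises it in 16: this step is one of the 33 with about the same barrier; in SMD acetonitrile leaves this step's barrier about the same.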